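What sits at the reacting atoms of this diene and this thiocarbonyl compound, and what is each of those atoms bonded to on the product side?

Take the drawing, where the groups at the reacting atoms can be read directly: `CC(=O)O/[CH:2]=[CH:9]/[CH:8]=[CH2:6].C[C:4](c1ccco1)=[S:5]>>CC(=O)O[C@@H:2]1[CH:9]=[CH:8][CH2:6][C@:4](C)(c2ccco2)[S:5]1`. As drawn, from left to right, this step is a hetero-Diels-Alder reaction of a diene with a thiocarbonyl compound.

The diene `[CH2:6]=[CH:8]/[CH:9]=[CH:2]/OC(C)=O` runs C6, C8, C9, C2, with its double bonds at C6-C8 and C9-C2. C6 is a methylene end, carrying two hydrogens. C2, at the other end, carries one hydrogen and the oxygen of an acetoxy group, and that oxygen stands trans to C8 across the C9-C2 double bond. C8 and C9 each carry one hydrogen. The thiocarbonyl compound `C[C:4](=[S:5])c1ccco1` has its double bond between C4 and S5. C4 carries a methyl group and a furan ring, joined through the ring carbon next to the furan oxygen, while S5 carries no further group.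

The product `CC(=O)O[C@@H:2]1[CH:9]=[CH:8][CH2:6][C@:4](C)(c2ccco2)[S:5]1` is a six-membered ring made of C2, C9, C8, C6, C4 and S5, one sulfur among five carbons. C6-C4 forms, joining the methylene end to the thiocarbonyl carbon. C2-S5 forms, joining the carbon with the acetoxy group to the sulfur. The drawing shows no bond that breaks. C4-S5 drops to a single bond, as do C6-C8 and C9-C2. C8-C9 rises to a double bond, the one double bond of the new ring. C2 and C4 are stereocentres in the product, each drawn with a defined configuration.

One set of geometries, optimised at B3LYP-D3(BJ)/def2-SVP, serves both levels; by reaction energy is meant the difference between the separate, relaxed molecules of the two sides; all energies are electronic energies in the gas phase. For this step the calculation gives a reaction energy of -30.9 kcal/mol at M06-2X/def2-TZVP and of -35.0 kcal/mol at ωB97M-V/def2-TZVP: the reaction energy shifts by -4.1 kcal/mol. In this class, with 160 steps counted, the shift has a median of -2.8 kcal/mol, eight of ten from -4.3 kcal/mol to -1.4 kcal/mol; this step, one of those counted, lies inside that span. With a further step of this class in hand, its reaction energy at M06-2X/def2-TZVP less 2.8 kcal/mol stands for the one at ωB97M-V/def2-TZVP, allowing 1.5 kcal/mol, as far as that span reaches from the median; the margin tells how well the one level can stand in for the other in this class, not how accurate either is; the margin, 1.5 kcal/mol, is more than half of the median's 2.8 kcal/mol: the rule tells which way the reaction energy shifts rather than by how much. On this step: -30.9 kcal/mol less 2.8 kcal/mol gives -33.7 kcal/mol, where ωB97M-V/def2-TZVP gives -35.0 kcal/mol; the difference, 1.3 kcal/mol, is inside the margin; without the median shift the two values lie 4.1 kcal/mol apart.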